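In `[H]/N=[C:6](/C)[C:5](=C)/[CH:8]=[CH:9]\[OH:1]` the hydroxyl group O1-H1 sits on C9, one end of the C9-C8 double bond. C8 is joined by a single bond to C5, which carries a terminal methylene group and the imine carbon C6. C6 in turn bears a methyl group and the doubly bonded nitrogen with its hydrogen. The products are `[H]/N=[CH:6]/C` and `C=[C:5]=[CH:8][CH:9]=[O:1]`, and setting them beside the reactant tells which bonds must change. H1 leaves oxygen, so O1-H1 breaks, and it arrives on the imine carbon, so C6-H1 forms. The link between the two fragments, C6-C5, breaks. Along the chain that stays behind, C9-O1 rises to a double bond and becomes the aldehyde carbonyl, C9-C8 drops to a single bond, and C5-C8 rises to a double bond, which places two cumulated double bonds at C5. The whole change reads `[H]/N=[C:6](/C)[C:5](=C)/[CH:8]=[CH:9]\[OH:1]>>[H]/N=[CH:6]/C.C=[C:5]=[CH:8][CH:9]=[O:1]`. Counting round O1, H1, C6, C5, C8 and C9 gives the reacting atoms, which at the saddle point form a ring of six atoms.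

The saddle point and the minima on both sides of it were optimised once, and every other level enters as a single point on those structures. For the energies a convention is needed: the level is B3LYP-D3(BJ)/def2-SVP in the gas phase and the energies are given in electronic energy, unless something else is named; a barrier is counted from the minimum at the reactant end of the path. What remains open is put as questions. What does the dispersion term do to the barrier of this step? What does the change to each of the two other levels do to it? How high is the barrier at each level?

On the dispersion term, at B3LYP-D3(BJ)/def2-SVP, in electronic energy, the D3(BJ) dispersion term moves the barrier, counted from the minimum at the reactant end of the path, by 0.3 kcal/mol, which counts as about the same. Next comes the change to a level with another basis set: set against B3LYP-D3(BJ)/def2-SVP, M06-2X/def2-TZVP//B3LYP-D3(BJ)/def2-SVP raises the barrier, counted from the minimum at the reactant end of the path, by 5.9 kcal/mol, both in electronic energy in the gas phase. For the remaining level, set against B3LYP-D3(BJ)/def2-SVP, ωB97M-V/def2-TZVP//B3LYP-D3(BJ)/def2-SVP raises the barrier, counted from the minimum at the reactant end of the path, by 5.3 kcal/mol, both in electronic energy in the gas phase.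

The barriers themselves come in the same order of levels. With the dispersion term left out, the calculation finds a barrier of 65.7 kcal/mol in electronic energy above the minimum at the reactant end of the path at B3LYP/def2-SVP//B3LYP-D3(BJ)/def2-SVP in the gas phase. The geometry's own level yields a barrier of 65.4 kcal/mol in electronic energy above the minimum at the reactant end of the path at B3LYP-D3(BJ)/def2-SVP in the gas phase. The single points on the same structures give a barrier of 71.3 kcal/mol in electronic energy above the minimum at the reactant end of the path at M06-2X/def2-TZVP//B3LYP-D3(BJ)/def2-SVP in the gas phase. The list of barriers closes with a barrier of 70.7 kcal/mol in electronic energy above the minimum at the reactant end of the path at ωB97M-V/def2-TZVP//B3LYP-D3(BJ)/def2-SVP in the gas phase.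

How does the fragmentation stand in energy between the two ends of the path? With the dispersion term left out, the computed value is a 23.5 kcal/mol reaction energy in electronic energy between the minima at the two ends of the path at B3LYP/def2-SVP//B3LYP-D3(BJ)/def2-SVP in the gas phase. The optimised minima themselves are separated by a 27.2 kcal/mol reaction energy in electronic energy between the minima at the two ends of the path at B3LYP-D3(BJ)/def2-SVP in the gas phase. The next single points come out as a 29.1 kcal/mol reaction energy in electronic energy between the minima at the two ends of the path at M06-2X/def2-TZVP//B3LYP-D3(BJ)/def2-SVP in the gas phase. The remaining level has a 27.5 kcal/mol reaction energy in electronic energy between the minima at the two ends of the path at ωB97M-V/def2-TZVP//B3LYP-D3(BJ)/def2-SVP in the gas phase.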